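How high is the barrier of the step `FC(F)(F)[C:3]([CH:2]=[C:6]=[O:10])=[O:1].Fc1ccc([C:5]#[CH:9])cc1>>Fc1ccc(-[c:5]2[c:6](=[O:10])[cH:2][c:3](C(F)(F)F)[o:1][cH:9]2)cc1`, and what does its transition state look like?

The first thought of the forecaster was that the two new bonds should not form in step. The forecaster reasoned that the ketene carbon C6 should be the most electrophilic site and that the trifluoromethyl group on C3 should sharpen that electrophilicity. The forecaster argued that the aryl ring on C5 could stabilise developing polarisation at that end, so the approach of C5 toward C6 should be the first and dominant interaction; this reasoning is probably mistaken, since the ring stabilises positive charge on C5 and so makes C9 the more nucleophilic end of the alkyne. O1 was expected to be a weak nucleophile toward the terminal alkyne carbon C9, and its bond should form later along the path. A transition state with the carbon-carbon distance already short and the oxygen-carbon distance still long was therefore expected. The forecaster concluded that the transition state should lie on the early side because the product would be so much more stable than the reactant pair. The forecaster assumed that the alkyne would be a poor nucleophile toward the ketene and that the trifluoromethyl group would lower the barrier a little.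

As drawn, from left to right, this step is a [4+2] cycloaddition of an alpha-oxoketene with an alkyne to a 4H-pyran-4-one.

Partner A is `[O:10]=[C:6]=[CH:2][C:3](=[O:1])C(F)(F)F`, which bears O1, C2, C3, C6 and O10, and partner B is `[CH:9]#[C:5]c1ccc(F)cc1`, which bears C5 and C9.

Reading the two sides of the arrow, two bonds form, O1-C9 and C6-C5. In the same step O1-C3 drops to a single bond, C2-C6 drops to a single bond, C9-C5 drops to a double bond and C3-C2 rises to a double bond. C5 bears the fluorophenyl ring, C9 bears a hydrogen and C3 bears the trifluoromethyl group. The product `[O:10]=[c:6]1[cH:2][c:3](C(F)(F)F)[o:1][cH:9][c:5]1-c1ccc(F)cc1` holds a six-membered ring with one oxygen in it. Its members run round from O1 through C3, C2, C6 and C5 to C9.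

The orbitals of the partners come first. Partner B has the HOMO of partner B at -6.5 eV at B3LYP-D3(BJ)/def2-SVP, and partner A has the LUMO of partner A at -2.3 eV at B3LYP-D3(BJ)/def2-SVP. The gap from the HOMO of partner B to the LUMO of partner A at B3LYP-D3(BJ)/def2-SVP, 4.3 eV, is smaller than the gap from the HOMO of partner A to the LUMO of partner B at B3LYP-D3(BJ)/def2-SVP, 6.8 eV.

Next comes the geometry. The calculation locates a saddle point with a single imaginary frequency of 451i cm-1, and the path has a single stage. The optimised structure has C6-C5 measuring 2.13 Å at the transition state; the forecast of 2.10 Å for C6-C5 was 0.03 Å too short, which counts as a hit. The other forming bond shows O1-C9 measuring 2.10 Å. The forecast of 2.75 Å for O1-C9 was 0.65 Å too long. The two new bonds settle at C6-C5 measuring 1.49 Å at the product end of the path and O1-C9 measuring 1.35 Å.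

The charges are IAO charges and the bond orders are of Wiberg's kind, in the IAO basis, at B3LYP-D3(BJ)/def2-SVP. How far have the bonds come at the saddle point? The two forming bonds carry a bond order of 0.31 for C6-C5 at the transition state and a bond order of 0.25 for O1-C9. Elsewhere the structure has a bond order of 1.30 for C3-C2, a bond order of 1.57 for O1-C3 and a bond order of 1.37 for C2-C6. On the side of partner B stands a bond order of 2.42 for C9-C5. C6-C5 has covered 29% of the way to its product bond order, and O1-C9 has covered 23% of the way to its product bond order. C6-C5 makes up 70% of the stretching of the two forming bonds in the imaginary mode, while O1-C9 makes up 30% of the stretching of the two forming bonds in the imaginary mode. The two forming bonds have made 26% of their change in bond order on average at the transition state, with a synchronicity of 0.87 at the transition state. The blind forecast that the transition state would be early holds: the saddle point is early.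

How much charge moves between the partners? Partner B has given up 0.13 e of charge at the transition state, and partner A has taken up 0.13 e of charge at the transition state. One end of the alkyne shows -0.21 e on C9 at the reactant end of the path and then -0.04 e on C9 at the transition state. The ketene carbon shows 0.52 e on C6 at the reactant end of the path and then 0.45 e on C6 at the transition state.

The energies come last, and barriers are counted from the complex of the two partners; unless something else is named they are given in electronic energy, in the gas phase, at ωB97X-D/def2-SVP//B3LYP-D3(BJ)/def2-SVP. For the overall change the calculation gives a reaction energy in electronic energy between the minima at the two ends of the path at ωB97X-D/def2-SVP//B3LYP-D3(BJ)/def2-SVP in the gas phase that comes to -56.4 kcal/mol. With the saddle point and the minima on both sides kept as optimised at B3LYP-D3(BJ)/def2-SVP, the barrier in electronic energy above the complex of the two partners in the gas phase comes to 23.4 kcal/mol at B3LYP-D3(BJ)/def2-SVP, 30.1 kcal/mol at M06-2X/6-311+G(d,p), 27.6 kcal/mol at M06-2X/6-31G(d), 29.9 kcal/mol at ωB97X-D/def2-TZVP and 28.0 kcal/mol at ωB97X-D/def2-SVP. The blind forecast of 20.0 kcal/mol for the barrier in electronic energy above the complex of the two partners at ωB97X-D/def2-SVP//B3LYP-D3(BJ)/def2-SVP in the gas phase was 8.0 kcal/mol too low. On the same geometries the more reliable ωB97M-V/def2-TZVP gives this step a barrier of 29.0 kcal/mol and a reaction energy of -49.3 kcal/mol.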